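How do the bonds change in this step, `CN(C)C(=O)[C:9]#[N+:7][N-:1]C.C1C[C:3](=[O:2])C1>>CN(C)C(=O)[C:9]1=[N:7][N:1](C)[C:3]2(CCC2)[O:2]1`?

Start with the ring of atoms in which the bonds change. The reacting atoms form a ring of five atoms: C9, N7, N1, C3 and O2. Going round it in the product, C9 is joined to N7, N7 to N1, N1 to C3, C3 to O2, and O2 back to C9.

As drawn, from left to right, this step is a 1,3-dipolar cycloaddition of a nitrile imine to a carbonyl group.

Partner A is `C[N-:1][N+:7]#[C:9]C(=O)N(C)C`, which bears N1, N7 and C9, and partner B is `[O:2]=[C:3]1CCC1`, which bears O2 and C3. In partner A, N7 carries a formal plus charge and N1 a formal minus charge. N1 also bears a methyl group, and C9 bears the dimethylamide group. In partner B, C3 belongs to a four-membered ring and carries O2 as its carbonyl oxygen.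

Now read the two drawings side by side. Two bonds form, C9-O2 and N1-C3. O2-C3 drops to a single bond. C9-N7 is drawn triple in partner A and double in the product.

That leaves several questions open. How long are the two new contacts at the transition state? How far has each bond come there? Where does that point lie between the two ends of the path? Which partner gives up charge? What does it cost to bend each partner into shape? How high is the barrier, and where does the step end?

Take the geometry. The saddle point shows lengths of 2.13 Å for C9-O2 and 2.03 Å for N1-C3 at the transition state. Those two contacts then end at a C9-O2 distance of 1.38 Å at the product end of the path and an N1-C3 distance of 1.46 Å.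

Next, the bonding. Here the bond orders are of Wiberg's kind, in the IAO basis and the charges are IAO charges, at B3LYP-D3(BJ)/def2-SVP. The bond order of C9-O2 at the transition state, 0.25, is smaller than that of N1-C3, 0.39. Among the bonds already present, the calculation has C9-N7 with a bond order of 2.09 at the transition state, O2-C3 with a bond order of 1.53 and N1-N7 with a bond order of 1.37. As for progress, C9-O2 stands at 24% of its change in bond order, and N1-C3 stands at 39% of its change in bond order. The two forming bonds have made 32% of their change in bond order on average, with a synchronicity of 0.77 at the transition state.

So where on the path are we? The transition state is early. Along the path the bonds change in one stage.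

Which way does charge move between the partners? Partner A has given up 0.17 e of charge at the transition state, and partner B has taken up 0.17 e of charge at the transition state.

Now we can turn to energies. The level is ωB97M-V/def2-TZVP//B3LYP-D3(BJ)/def2-SVP in the gas phase, the energies are given in electronic energy and a barrier is counted from the complex of the two partners, unless something else is named. For the height of the pass, the calculation gives a barrier that comes to 15.8 kcal/mol above the complex of the two partners, in electronic energy at ωB97M-V/def2-TZVP//B3LYP-D3(BJ)/def2-SVP in the gas phase.

What does the bending cost? The electronic distortion energy of partner A at B3LYP-D3(BJ)/def2-SVP in the gas phase, 17.8 kcal/mol, is larger than that of partner B, 11.0 kcal/mol. The 17.8 kcal/mol of electronic energy to distort partner A, the 11.0 kcal/mol of electronic energy to distort partner B and the electronic interaction energy of -24.3 kcal/mol between them add up to the barrier of 4.5 kcal/mol in electronic energy above the separated molecules at B3LYP-D3(BJ)/def2-SVP in the gas phase.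

And where does the step end? The path closes with a reaction energy of -42.2 kcal/mol between the minima at the two ends of the path, in electronic energy at ωB97M-V/def2-TZVP//B3LYP-D3(BJ)/def2-SVP in the gas phase.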